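Read from the drawing `CC(=O)OCC/[C:2]([CH2:5]COC(C)=O)=[O+:6]/[O-:3]>>CC(=O)OCC/[C:2](=[CH:5]\COC(C)=O)[O:6][OH:3]`, the reactant has two chains on C2, and each ends in an acetate ester. The step drawn here, read from left to right, is a 1,4-shift of a hydrogen from the syn alkyl group of a carbonyl oxide to its end oxygen. C2 is the carbon of the carbonyl oxide: it is doubly bonded to O6, which carries a formal positive charge, and O6 is singly bonded to the end oxygen, O3, which carries a formal negative charge. One of the chains on C2 starts at C5, a methylene carbon that holds H5 and a second hydrogen. One more methylene group stands between C5 and the ester oxygen of that chain. The other chain reaches its ester oxygen through two methylene groups from C2, so the two chains are drawn alike. C5 and O3 are linked through C2 and O6, and H5 is the atom that changes partners. The H5-C5 bond breaks and the H5-O3 bond forms. C5-C2 rises to a double bond. C2-O6 drops to a single bond. The product is a vinyl hydroperoxide with no formal charges: O3 now bears the former H5, and C5 now bears a single hydrogen and the methylene group of its chain, across the new double bond to C2. The two barriers are taken from the reactant at its lowest located minimum; one level serves throughout, B3LYP-D3(BJ)/def2-SVP in the gas phase, for geometries and harmonic frequencies too; in this class one molecule passes through the saddle point. To the electronic barrier is added the change in zero-point energy, the energy that a molecule's vibrations keep even at absolute zero. -2.9 kcal/mol: that is the correction of this step, whose barrier is 17.6 kcal/mol in electronic energy and 14.7 kcal/mol with zero-point energy. -2.7 kcal/mol is the median correction over 52 of the class's steps, and -3.1 kcal/mol to -2.4 kcal/mol holds four in five of them; the step told here lies inside that range. To estimate a further step of this class, take 2.7 kcal/mol off its electronic barrier and expect to be within 0.4 kcal/mol, as for at least four in five counted steps. The rule's answer for this step is 14.9 kcal/mol, the calculated barrier 14.7 kcal/mol; they part by 0.2 kcal/mol: inside the margin.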